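The six-membered ring of `C[c:2]1nc[cH:3][n:7][n:5]1` holds three nitrogen atoms. C2 bears a methyl group and stands between N5 and the third ring nitrogen. C3 bears a hydrogen and has N7 as one neighbour and a further ring carbon as the other. N5 and N7 are bonded to each other, so C2 and C3 stand opposite each other across the ring. The alkyne `Clc1ccccc1C[C:1]#[CH:4]` has a hydrogen on its terminal carbon, C4. C1 bears a methylene group, and that methylene leads to a benzene ring with chlorine on the neighbouring ring carbon.

Which bonds change on the way to the products? The step as drawn is `C[c:2]1nc[cH:3][n:7][n:5]1.Clc1ccccc1C[C:1]#[CH:4]>>C[c:2]1nc[cH:3][c:1](Cc2ccccc2Cl)[cH:4]1.[N:7]#[N:5]`. Here C2-C4 forms and C3-C1 forms, while C2-N5 breaks and N7-C3 breaks. The new six-membered ring holds one nitrogen atom, and N5 and N7 leave as dinitrogen. The step drawn here, read from left to right, is a Diels-Alder reaction of a triazine or pyridazine with an alkyne in which dinitrogen leaves in the same kinetic step. From the saddle point the path followed at this level leads down to the aromatic ring and dinitrogen; at the bicyclic adduct's geometry, far below the saddle point, it crosses a nearly flat shelf, falling only a little, without stopping at a minimum: on this path cycloaddition and loss of dinitrogen are one step.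

How high is the saddle point of this step, and how many numbers can stand for that height? The setting, unless another is named: electronic energy, ωB97M-V/def2-TZVP//B3LYP-D3(BJ)/def2-SVP, the gas phase, with a barrier measured from the separated molecules. The step has to pass a 23.5 kcal/mol barrier above the separated molecules, in electronic energy at ωB97M-V/def2-TZVP//B3LYP-D3(BJ)/def2-SVP in the gas phase.

What do the vibrations add? Zero-point energy is the vibrational energy that a molecule keeps even in its lowest quantum state. With that term the step shows a 24.6 kcal/mol barrier above the separated molecules, in electronic energy with zero-point energy at ωB97M-V/def2-TZVP//B3LYP-D3(BJ)/def2-SVP in the gas phase. Going from electronic energy to electronic energy with zero-point energy at B3LYP-D3(BJ)/def2-SVP in the gas phase raises the barrier, counted from the separated molecules, by 1.1 kcal/mol.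

What of enthalpy? The step has a 23.9 kcal/mol barrier above the separated molecules, in enthalpy at ωB97M-V/def2-TZVP//B3LYP-D3(BJ)/def2-SVP in the gas phase. Going from electronic energy to enthalpy at B3LYP-D3(BJ)/def2-SVP in the gas phase moves the barrier, counted from the separated molecules, by 0.4 kcal/mol: the two values count as about the same.

Which number belongs to free energy, and how does it depend on the treatment of the low modes? With harmonic modes the step has a 38.1 kcal/mol barrier above the separated molecules, in free energy (harmonic, 1 atm) at ωB97M-V/def2-TZVP//B3LYP-D3(BJ)/def2-SVP in the gas phase. Going from electronic energy to free energy (harmonic, 1 atm) at B3LYP-D3(BJ)/def2-SVP in the gas phase raises the barrier, counted from the separated molecules, by 14.6 kcal/mol. With the low modes after Grimme, the saddle point carries a 39.1 kcal/mol barrier above the separated molecules, in free energy (low modes after Grimme, 1 atm) at ωB97M-V/def2-TZVP//B3LYP-D3(BJ)/def2-SVP in the gas phase. Going from electronic energy to free energy (low modes after Grimme, 1 atm) at B3LYP-D3(BJ)/def2-SVP in the gas phase raises the barrier, counted from the separated molecules, by 15.6 kcal/mol.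

What does the standard state do? With harmonic modes, the change of standard state brings a 36.2 kcal/mol barrier above the separated molecules, in free energy (harmonic, 1 M) at ωB97M-V/def2-TZVP//B3LYP-D3(BJ)/def2-SVP in the gas phase. With the Grimme treatment, it brings a 37.2 kcal/mol barrier above the separated molecules, in free energy (low modes after Grimme, 1 M) at ωB97M-V/def2-TZVP//B3LYP-D3(BJ)/def2-SVP in the gas phase.

Where does the step lead? The step has a reaction energy of -92.0 kcal/mol between the minima at the two ends of the path, in electronic energy at B3LYP-D3(BJ)/def2-SVP in the gas phase. The same step has a reaction energy of -95.5 kcal/mol between the minima at the two ends of the path, in electronic energy at ωB97M-V/def2-TZVP//B3LYP-D3(BJ)/def2-SVP in the gas phase.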